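In `COC(=O)[C:3]#[C:4]C(F)(F)F` each alkyne carbon carries one group and neither carries a hydrogen: C3 bears a methyl ester group and C4 bears a trifluoromethyl group. In `Clc1ccccc1[C:2]#[N+:9][O-:1]` C2 bears a benzene ring, and a chlorine sits on the ring carbon next to the one bonded to C2. Drawn in full, the step is `Clc1ccccc1[C:2]#[N+:9][O-:1].COC(=O)[C:3]#[C:4]C(F)(F)F>>COC(=O)[c:3]1[c:2](-c2ccccc2Cl)[n:9][o:1][c:4]1C(F)(F)F`. As drawn, from left to right, this step is a 1,3-dipolar cycloaddition of a nitrile oxide to an alkyne.

The nitrile oxide is a short linear chain as drawn: C2 is joined to N9 by a triple bond and N9 to O1 by a single bond, with a formal plus charge on N9 and a formal minus charge on O1. Its two ends, C2 and O1, are the atoms that meet the alkyne. In the alkyne, C3 and C4 are joined by a triple bond.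

Two bonds form. C2-C3 joins the carbon of the nitrile oxide to the alkyne carbon with the ester group. O1-C4 joins the oxygen of the nitrile oxide to the alkyne carbon with the trifluoromethyl group. At the saddle point, C2, N9, O1, C4 and C3 form a ring of five atoms.

The product holds a new five-membered ring with no formal charges. C2-N9 and C3-C4, each drawn triple in the starting molecules, are now ring bonds, and N9-O1 is drawn single on both sides. Each ring carbon keeps its group, while N9 and O1 carry none.

The geometries come from B3LYP-D3(BJ)/def2-SVP; the barriers, electronic energies in the gas phase, count from the separated molecules. From B3LYP-D3(BJ)/def2-SVP to ωB97M-V/def2-TZVP this step's barrier goes from 3.6 kcal/mol to 6.9 kcal/mol: by +3.3 kcal/mol. Its class, 111 steps computed alike, has a median of +4.4 kcal/mol for that change, with eight of ten from +3.4 kcal/mol to +6.1 kcal/mol: this step lies under the lower end of that span. The barrier at B3LYP-D3(BJ)/def2-SVP with the class's median added came within 1.7 kcal/mol of the barrier at ωB97M-V/def2-TZVP in eight of ten or more of these steps: allow for as much on a next step of the class. This step's own sum, 8.0 kcal/mol, misses its barrier at ωB97M-V/def2-TZVP by 1.1 kcal/mol: within the allowance; the allowance is the longer of the span's two sides, so a step beyond the span's nearer end can still lie within the allowance; with nothing added the two barriers lie 3.3 kcal/mol apart; this step is itself among the 111 steps counted.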